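`O=c1o[cH:8][c:6](-c2ccccc2)[cH:1][cH:5]1.CC(=O)[C:3]#[CH:2]`

C5-C3 and C8-C2 are the two bonds to be made in `O=c1o[cH:8][c:6](-c2ccccc2)[cH:1][cH:5]1.CC(=O)[C:3]#[CH:2]>>CC(=O)[C:3]1=[CH:2][C@H:8]2OC(=O)[C@@H:5]1[CH:1]=[C:6]2c1ccccc1`, and no bond is broken outright. As drawn, from left to right, this step is a Diels-Alder reaction of a 2-pyrone with an alkyne.

One reactant, `O=c1[cH:5][cH:1][c:6](-c2ccccc2)[cH:8]o1`, is a six-membered ring of five carbons and one oxygen. From the ring oxygen the ring runs through C8, C6, C1 and C5 to a carbonyl carbon, which closes back onto that oxygen. C8 bears a hydrogen and is bonded directly to the ring oxygen. C6 bears the phenyl group and no hydrogen. C1 bears a hydrogen. C5 bears a hydrogen and is bonded directly to the carbonyl carbon. With alternating bonds drawn in the ring, C5-C1 and C6-C8 are the double bonds and C1-C6 is the single bond between them, which makes C5 and C8 the two ends of the diene.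

The other reactant, `[CH:2]#[C:3]C(C)=O`, has a triple bond between C3 and C2. C3 bears the acetyl group, and C2 is the terminal carbon with its hydrogen. The acetyl-bearing carbon C3 is joined to C5, next to the carbonyl carbon, and the hydrogen-bearing carbon C2 is joined to C8, next to the ring oxygen. C5-C1 drops to a single bond, C6-C8 drops to a single bond, C1-C6 rises to a double bond, and C3-C2 drops to a double bond.

The product has a new six-membered carbocycle, C5, C3, C2, C8, C6 and C1, and the ring oxygen and carbonyl carbon now form a bridge between C5 and C8.

Gas phase, electronic energies, barriers from the separated molecules; the geometries come from B3LYP-D3(BJ)/def2-SVP. Between M06-2X/def2-TZVP and ωB97M-V/def2-TZVP this step's barrier moves by -0.1 kcal/mol: from 18.3 kcal/mol to 18.2 kcal/mol. The 77 steps of its class computed alike show -0.6 kcal/mol in the median for that change, eight of ten between -0.9 kcal/mol and +0.1 kcal/mol: this step lies inside that span. In eight of ten or more of these steps the class's median, added to the barrier at M06-2X/def2-TZVP, gave the barrier at ωB97M-V/def2-TZVP to within 0.7 kcal/mol: on a next step of the class computed alike allow for that much. This step's own sum, 17.7 kcal/mol, misses its barrier at ωB97M-V/def2-TZVP by 0.5 kcal/mol: within the allowance; with nothing added the two barriers lie 0.1 kcal/mol apart; this step is one of the 77 steps counted.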